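The ring in which the bonds change holds five atoms at the transition state, in the reaction `C/[C:2](c1cccc(C(F)(F)F)c1)=[S+:6]\[O-:3].CC(=O)[C:1]#[CH:7]>>CC(=O)[C:1]1=[CH:7][C@:2](C)(c2cccc(C(F)(F)F)c2)[S:6][O:3]1`.

Which atoms does each partner bring? In `C/[C:2](=[S+:6]\[O-:3])c1cccc(C(F)(F)F)c1`, C2 carries a methyl group and a phenyl ring with a trifluoromethyl group in the meta position. C2 is double-bonded to S6, which bears a formal positive charge, and S6 is bonded to O3, which bears a formal negative charge. That gives a chain of three atoms with C2 and O3 as its ends. In the alkyne `[CH:7]#[C:1]C(C)=O`, C1 and C7 are joined by a triple bond; C1 carries an acetyl group and C7 carries one hydrogen.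

Which atoms meet? In the product as drawn, C7 is bonded to C2 and C1 is bonded to O3. Two bonds form, C2-C7 and O3-C1, and the two ends of the chain are now tied to the two alkyne carbons.

What becomes of the bonds already there? C2-S6 drops to a single bond, and the triple bond C7-C1 drops to a double bond. S6 stays bonded to O3, and neither atom bears a formal charge in the product as drawn.

What does the product look like? The structure `CC(=O)[C:1]1=[CH:7][C@:2](C)(c2cccc(C(F)(F)F)c2)[S:6][O:3]1` has a five-membered ring that runs from C1 through C7, C2, S6 and O3 and back to C1. C7 keeps its hydrogen and is double-bonded to C1, which also holds O3 and the acetyl group. O3 and S6 each have two single bonds. C2 now has four different neighbours: the methyl group, the aryl ring, S6 and C7. The acetyl group and the aryl ring stay outside the ring as drawn.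

How high is the barrier to closing this ring?

No structure was relaxed in a solvent: each number there rests on single points at the gas-phase geometries and is set against the gas phase; energies are electronic, at B3LYP-D3(BJ)/def2-SVP, the barrier counted from the complex of the two partners; 0.5 kcal/mol or less counts as about the same. For this step the calculation gives a barrier of 18.6 kcal/mol in the gas phase. In the conductor-like model acetonitrile raises the barrier by 0.1 kcal/mol and toluene raises it by 0.2 kcal/mol: both count as about the same as in the gas phase. In SMD acetonitrile lowers the barrier by 0.7 kcal/mol and toluene lowers it by 0.8 kcal/mol. Between the conductor-like model and SMD the barrier differs most for toluene: by 1.0 kcal/mol, SMD's being the lower.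

Charges are IAO charges. The labelled atoms are the alkyne carbons C1 and C7, the carbon C2, the sulfur S6 and the oxygen O3: C2-C7 and O3-C1 form, C2-S6 drops to a single bond and C7-C1 drops to a double bond. Signs aside, the labelled atoms bear 0.35 e less charge at the transition state than at the reactant end of the path. Of every 100 steps computed alike whose labelled atoms bear over 0.10 e less charge, signs aside, at the transition state, acetonitrile in the conductor-like model lowers the barrier in 31, leaves it about the same in 35 and raises it in 34: this step is one of the 35 with about the same barrier; in SMD acetonitrile lowers this step's barrier.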